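How high is the barrier of this step, and how far does that number differ when I take another level of theory?

Let's start with the drawing, before any energy: `C/[CH:9]=[CH:2]/[CH:4]=[CH2:6].C/[N:7]=[CH:3]/c1ccoc1>>C[C@@H:9]1[CH:2]=[CH:4][CH2:6][C@@H:3](c2ccoc2)[N:7]1C`. On the diene, C9 carries a methyl group, while C6 is a methylene end. On the partner, N7 carries a methyl group and C3 carries a furan ring. The product shows C6-C3 and C9-N7 as new bonds, and they close a ring of six atoms. C4-C2 rises to a double bond, while C6-C4, C2-C9 and C3-N7 each drop to a single bond.

As drawn, from left to right, this step is a hetero-Diels-Alder reaction of a diene with a heterodienophile.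

The saddle point and the minima on both sides were optimised at B3LYP-D3(BJ)/def2-SVP, and every other level here is a single point on those structures. At the saddle point the reacting atoms form a ring of six atoms, and the shape is exo. So two questions are open. How high is the barrier at each level? And how far does each number lie from that of the geometry's own level?

Unless something else is named, barriers are counted from the separated molecules and given in electronic energy, in the gas phase, at B3LYP-D3(BJ)/def2-SVP. The step has a barrier of 15.6 kcal/mol above the separated molecules, in electronic energy at B3LYP-D3(BJ)/def2-SVP in the gas phase. The first single point yields a barrier of 13.4 kcal/mol above the separated molecules, in electronic energy at PBE0-D3(BJ)/def2-SVP//B3LYP-D3(BJ)/def2-SVP in the gas phase. The second comes to a barrier of 16.7 kcal/mol above the separated molecules, in electronic energy at PBE0-D3(BJ)/def2-TZVP//B3LYP-D3(BJ)/def2-SVP in the gas phase. The third moves to another name on the same structures and gives a barrier of 18.4 kcal/mol above the separated molecules, in electronic energy at ωB97X-D/def2-SVP//B3LYP-D3(BJ)/def2-SVP in the gas phase. The fourth has a barrier of 22.3 kcal/mol above the separated molecules, in electronic energy at ωB97X-D/def2-TZVP//B3LYP-D3(BJ)/def2-SVP in the gas phase. The fifth arrives at a barrier of 20.6 kcal/mol above the separated molecules, in electronic energy at ωB97X-D/6-311+G(d,p)//B3LYP-D3(BJ)/def2-SVP in the gas phase.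

Now take the two ends of the path, the diene and its partner on one side and the ring on the other. The geometry's own level has a reaction energy of -27.6 kcal/mol between the separate, relaxed molecules of the two sides, in electronic energy at B3LYP-D3(BJ)/def2-SVP in the gas phase. In the same order of single points, we meet a reaction energy of -37.3 kcal/mol between the separate, relaxed molecules of the two sides, in electronic energy at PBE0-D3(BJ)/def2-SVP//B3LYP-D3(BJ)/def2-SVP in the gas phase. Next stands a reaction energy of -30.5 kcal/mol between the separate, relaxed molecules of the two sides, in electronic energy at PBE0-D3(BJ)/def2-TZVP//B3LYP-D3(BJ)/def2-SVP in the gas phase. Then comes a reaction energy of -36.2 kcal/mol between the separate, relaxed molecules of the two sides, in electronic energy at ωB97X-D/def2-SVP//B3LYP-D3(BJ)/def2-SVP in the gas phase. After that we have a reaction energy of -28.5 kcal/mol between the separate, relaxed molecules of the two sides, in electronic energy at ωB97X-D/def2-TZVP//B3LYP-D3(BJ)/def2-SVP in the gas phase. The series closes with a reaction energy of -30.6 kcal/mol between the separate, relaxed molecules of the two sides, in electronic energy at ωB97X-D/6-311+G(d,p)//B3LYP-D3(BJ)/def2-SVP in the gas phase.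

Which way, then, and by how much does each barrier differ from the one we began with? Taking the single points in turn, in electronic energy in the gas phase, the change from B3LYP-D3(BJ)/def2-SVP to PBE0-D3(BJ)/def2-SVP//B3LYP-D3(BJ)/def2-SVP lowers the barrier, counted from the separated molecules, by 2.2 kcal/mol. For the second, in electronic energy in the gas phase, the change from B3LYP-D3(BJ)/def2-SVP to PBE0-D3(BJ)/def2-TZVP//B3LYP-D3(BJ)/def2-SVP raises the barrier, counted from the separated molecules, by 1.1 kcal/mol. For the third, in electronic energy in the gas phase, the change from B3LYP-D3(BJ)/def2-SVP to ωB97X-D/def2-SVP//B3LYP-D3(BJ)/def2-SVP raises the barrier, counted from the separated molecules, by 2.8 kcal/mol. For the fourth, in electronic energy in the gas phase, the change from B3LYP-D3(BJ)/def2-SVP to ωB97X-D/def2-TZVP//B3LYP-D3(BJ)/def2-SVP raises the barrier, counted from the separated molecules, by 6.7 kcal/mol. For the fifth, in electronic energy in the gas phase, the change from B3LYP-D3(BJ)/def2-SVP to ωB97X-D/6-311+G(d,p)//B3LYP-D3(BJ)/def2-SVP raises the barrier, counted from the separated molecules, by 5.0 kcal/mol.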